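Bonds made and bonds changed are read off the labelled reaction `CO[C:9](C)=[C:1]=O.FC[CH:8]=[O:5]>>CO[C@@:9]1(C)[C:1](=O)[O:5][C@@H:8]1CF`. The step drawn here, read from left to right, is a [2+2] cycloaddition of a ketene with a carbonyl compound to a beta-lactone. Two bonds form: C9-C8 joins the substituted ketene carbon to the aldehyde carbon, and C1-O5 joins the central ketene carbon to the aldehyde oxygen. As drawn, no bond breaks. C9-C1 drops to a single bond, and C8-O5 drops to a single bond. The ketene is `CO[C:9](C)=[C:1]=O`. Its central atom, C1, has two neighbours: C9 and a terminal oxygen, each joined to it by a double bond. That terminal oxygen stays on C1 in the same step and ends as the carbonyl oxygen of the lactone. C9 bears a methoxy group, attached through its oxygen, and a methyl group, and it carries no hydrogen. The carbonyl partner is the aldehyde `[O:5]=[CH:8]CF`, fluoroacetaldehyde. Its carbonyl carbon, C8, bears one hydrogen and a fluoromethyl group. The fluorine sits on the carbon next to C8, and that carbon is not one of the reacting atoms. O5 is bonded to C8 alone and carries no other group. The product is `CO[C@@:9]1(C)[C:1](=O)[O:5][C@@H:8]1CF`, and every atom of both reactants is kept in it. It holds a four-membered ring of three carbons and one oxygen. Going round that ring, the atoms run C9, C1, O5, C8 and then back to C9. C9 goes from three neighbours to four: the methoxy oxygen, the methyl carbon, C1 and C8. C8 also goes from three neighbours to four: the hydrogen, the fluoromethyl carbon, O5 and C9. C1 goes from two neighbours to three, and O5 goes from one neighbour to two. In the drawn product C9 and C8 are adjacent ring atoms, and each is a stereocentre with four different substituents. C1 stands between C9 and O5 as the carbonyl carbon of the ring. The methoxy, methyl and fluoromethyl groups change none of their own bonds in this step; they stay on C9 and C8 as substituents of the ring. How far a bond has come means the share that it has made of its change in Wiberg bond order between the path's two ends; energies are electronic, at B3LYP-D3(BJ)/def2-SVP, in the gas phase, counted from the complex of the two partners. The step has a barrier of 19.7 kcal/mol and a reaction energy of -33.5 kcal/mol. The saddle point has C9-C8 at 2.26 Å (bond order 0.27) and C1-O5 at 2.05 Å (bond order 0.27). There the two forming bonds have come 26% of their way on the mean; in its class, 342 steps computed alike, the median is 34% and eight of ten lie between 29% and 41%: this step lies under the lower end of that span. Up to a reaction energy of -30.7 kcal/mol, their median, these steps make up the more downhill half, with saddle points at a median of 32%; the other half at 36%: 4 points apart, the more downhill half the less far along, but step by step the tie is weak (a correlation of +0.33 between reaction energy and progress; under +0.50): in this class the two halves do not part clearly; this step is of the more downhill half. Three classes, computed alike and ordered by their median reaction energies, each with that median and, behind it, the median of how far the bonds have come at its saddle points: 46 steps of the kind a 1,3-dipolar cycloaddition of a nitrile ylide to an alkyne: -91.5 kcal/mol, 16%; this step's own class, 342 steps: -30.7 kcal/mol, 34%; 284 steps of the kind a four-electron ring opening of a 1-azetine: -6.2 kcal/mol, 46%. Eight of ten or more of the steps of this step's class keep within 7 points of its median; allow for as much on a next step of the class.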